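In `COC(OC)[C@@H:7]([CH2:4][CH:5]=[CH2:9])[CH:8]=[CH2:6]` the stereocentre C7 carries three carbon groups: the dimethoxymethyl group, the vinyl group C8-C6 and the allyl chain that runs from C4 through C5 to C9. The two terminal methylene carbons, C6 and C9, are not bonded to each other, and the acetal carbon sits next to the reacting atoms without being one of them. In the product `COC(OC)/[CH:7]=[CH:8]/[CH2:6][CH2:9][CH:5]=[CH2:4]` the acetal carbon is attached to an alkene carbon.

Reading the two structures against each other gives the changes. C9-C6 forms and C4-C7 breaks. C5-C4 and C7-C8 each rise to a double bond, while C9-C5 and C8-C6 each drop to a single bond. The reacting atoms form a ring of six atoms at the transition state, and its shape in the optimised structure is a boat.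

How high does this saddle point lie, and from which starting point is that height counted? What does the same set of geometries give when the energies are evaluated at other levels, and what does a continuum medium do to the number?

A convention comes before any value: energies are given in electronic energy at ωB97M-V/def2-TZVP//B3LYP-D3(BJ)/def2-SVP in the gas phase, unless something else is named, and a barrier is counted from the reactant at its lowest located minimum. With that convention the calculation gives a barrier of 45.7 kcal/mol in electronic energy above the reactant at its lowest located minimum at ωB97M-V/def2-TZVP//B3LYP-D3(BJ)/def2-SVP in the gas phase.

The starting point of the count is the next matter. The path from the saddle point ends on the reactant side in a minimum of its own, and counting from there yields a barrier of 45.0 kcal/mol in electronic energy above the minimum at the reactant end of the path at ωB97M-V/def2-TZVP//B3LYP-D3(BJ)/def2-SVP in the gas phase.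

The level of theory comes next, with all geometries kept fixed: on the geometries optimised at B3LYP-D3(BJ)/def2-SVP, the saddle point's and those of the minima on both sides, the barrier in electronic energy above the reactant at its lowest located minimum in the gas phase comes to 38.3 kcal/mol at B3LYP-D3(BJ)/def2-SVP, 37.2 kcal/mol at B3LYP-D3(BJ)/6-31G(d), 45.6 kcal/mol at ωB97X-D/def2-TZVP and 45.7 kcal/mol at ωB97M-V/def2-TZVP. Against the level of the geometries, going from B3LYP-D3(BJ)/def2-SVP to ωB97X-D/def2-TZVP//B3LYP-D3(BJ)/def2-SVP, in electronic energy in the gas phase, raises the barrier, counted from the reactant at its lowest located minimum, by 7.3 kcal/mol. With the other small basis, going from B3LYP-D3(BJ)/def2-SVP to B3LYP-D3(BJ)/6-31G(d)//B3LYP-D3(BJ)/def2-SVP, in electronic energy in the gas phase, lowers the barrier, counted from the reactant at its lowest located minimum, by 1.1 kcal/mol.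

The media are taken up at the end. For the two treatments of acetonitrile, going from the gas phase to a conductor-like polarizable continuum model of acetonitrile at B3LYP-D3(BJ)/def2-SVP, in electronic energy, moves the barrier, counted from the reactant at its lowest located minimum, by 0.6 kcal/mol, which counts as about the same, and going from the gas phase to the SMD (solvation model based on density) continuum model of acetonitrile at B3LYP-D3(BJ)/def2-SVP, in electronic energy, moves the barrier, counted from the reactant at its lowest located minimum, by 0.3 kcal/mol, which counts as about the same. For toluene, going from the gas phase to a conductor-like polarizable continuum model of toluene at B3LYP-D3(BJ)/def2-SVP, in electronic energy, moves the barrier, counted from the reactant at its lowest located minimum, by 0.3 kcal/mol, which counts as about the same, and going from the gas phase to the SMD (solvation model based on density) continuum model of toluene at B3LYP-D3(BJ)/def2-SVP, in electronic energy, moves the barrier, counted from the reactant at its lowest located minimum, by 0.2 kcal/mol, which counts as about the same.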